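`C[C:9](=O)/[C:8](C)=[C:3](/C)[CH:5](O)[CH3:6]`

Four bonds change between the drawn structures. C9-H6 forms, while C6-H6, C5-C3 and C9-C8 break. The reactant is `C[C:9](=O)/[C:8](C)=[C:3](/C)[CH:5](O)[CH3:6]`, and it gives three molecules: `O[CH:5]=[CH2:6]`, `C[CH:9]=O` and `C[C:8]#[C:3]C`.

What sits on the reacting atoms? C9 is the carbonyl carbon of an acetyl group and is bonded to C8. C8 and C3 share the double bond, and each bears a methyl group. C3 is bonded to C5, which bears the hydroxyl group, and C5 is bonded to the methyl carbon C6, from which H6 is taken. In the products C5-C6 rises to a double bond, and C3 and C8 are joined by a triple bond.

How do the reacting atoms meet? Counting C9, C8, C3, C5, C6 and H6 gives a ring of six atoms, so the hydrogen is handed across the ring from C6 to C9 while the two carbon-carbon bonds on either side of the alkene open.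

Where does the hydrogen stand at the saddle point? The calculation gives a clear picture of the two bonds to it: C6-H6 at the transition state, 1.52 Å, is longer than C9-H6, 1.20 Å.

How wide have the two carbon-carbon bonds opened? According to the calculation, C5-C3 at the transition state, 2.18 Å, is longer than C9-C8, 2.10 Å.

Lengths of unlike bonds are hard to set against each other, and bond orders serve for that. A word on terms: by bond order is meant the Wiberg bond order in the IAO basis, by charge the IAO charge, at B3LYP-D3(BJ)/def2-SVP on the data set's geometries.

How far has each of the four bonds come? For the hydrogen, C9-H6 stands at 69% of its change in bond order at the transition state, and C6-H6 stands at 71% of its change in bond order. For the carbon skeleton, C5-C3 stands at 62% of its change in bond order, and C9-C8 stands at 66% of its change in bond order.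

Do the breaking bonds differ in this? The calculation finds that C6-H6 and C9-C8 are about equally far along at the transition state, and that at the transition state, C9-C8 and C5-C3 are about equally far along. The same evenness appears as a synchronicity of 0.97 at the transition state.

What of the two bonds that gain order? The calculation gives C5-C6 with a bond order of 1.42 at the transition state and C3-C8 with a bond order of 2.33.

Which side does the saddle point look like? On average, the four forming and breaking bonds have made 67% of their change in bond order on average, and the saddle point is late.

Now the energies, for which a convention is needed: the level is B3LYP-D3/TZVP in the gas phase and the energies are given in electronic energy, unless something else is named; a barrier is counted from the reactant as the data set optimised it on its own. The saddle point and the energies, at B3LYP-D3/TZVP, come from the RGD1 data set, which assigned the saddle point to this reaction with a trained classifier and reports no path followed from it at a DFT level; ours, on the data set's geometries, are the bond orders and charges, at B3LYP-D3(BJ)/def2-SVP.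

How high is the climb when three bonds break and one forms? The calculation gives a barrier in electronic energy at B3LYP-D3/TZVP in the gas phase (above the reactant as the data set optimised it on its own) that comes to 102.8 kcal/mol.

How do the two sides compare? The calculation gives a reaction energy in electronic energy at B3LYP-D3/TZVP in the gas phase (between the molecules of the two sides, each as the data set optimised it on its own) that comes to 57.0 kcal/mol.

And what does the way back cost, with three molecules brought into one ring? The calculation gives a reverse barrier of 45.8 kcal/mol in electronic energy at B3LYP-D3/TZVP in the gas phase (above the separate products, each as the data set optimised it on its own).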